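The bonds you have to make in `COC(=O)[C:5]#[N+:6][N-:2]C.c1csc([CH:8]=[O:4])c1>>COC(=O)[C:5]1=[N:6][N:2](C)[C@H:8](c2cccs2)[O:4]1` are C5-O4 and N2-C8. Look at what else the drawing asks for: C5-N6 is triple on the left and double on the right, and O4-C8 drops to a single bond. Now count round the product. C5, N6, N2, C8 and O4 close a ring of five atoms, with the ester group on C5, the methyl group on N2 and the thiophene ring on C8. The step drawn here, read from left to right, is a 1,3-dipolar cycloaddition of a nitrile imine to a carbonyl group.

So what do you want to know? How high is the climb to the saddle point, and what exactly do you mean by its height? Does the number stay put when you change the kind of energy? Does it stay put when you keep the geometries and change the method?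

Before any number, fix the convention: energies are given in electronic energy at ωB97M-V/def2-TZVP//B3LYP-D3(BJ)/def2-SVP in the gas phase, unless something else is named, and a barrier is counted from the separated molecules. How high is the saddle point, then, at the plainest count? The calculation finds an 8.1 kcal/mol barrier in electronic energy above the separated molecules at ωB97M-V/def2-TZVP//B3LYP-D3(BJ)/def2-SVP in the gas phase.

Now walk through the kinds of energy, one at a time. Bring in the vibrations at rest and you have an 8.9 kcal/mol barrier in electronic energy with zero-point energy above the separated molecules at ωB97M-V/def2-TZVP//B3LYP-D3(BJ)/def2-SVP in the gas phase. Next comes an 8.5 kcal/mol barrier in enthalpy above the separated molecules at ωB97M-V/def2-TZVP//B3LYP-D3(BJ)/def2-SVP in the gas phase.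

What is the free energy of activation? It is what reaching the saddle point costs at a set temperature and pressure, with the heat and the motions of the molecules counted in beside the electrons. For this step you get a 21.6 kcal/mol barrier in free energy (harmonic, 1 atm) above the separated molecules at ωB97M-V/def2-TZVP//B3LYP-D3(BJ)/def2-SVP in the gas phase. Change the handling of the soft vibrations and you read a 22.8 kcal/mol barrier in free energy (low modes after Grimme, 1 atm) above the separated molecules at ωB97M-V/def2-TZVP//B3LYP-D3(BJ)/def2-SVP in the gas phase. Now change the standard state, and the computed value is a 19.7 kcal/mol barrier in free energy (harmonic, 1 M) above the separated molecules at ωB97M-V/def2-TZVP//B3LYP-D3(BJ)/def2-SVP in the gas phase. Its counterpart is a 20.9 kcal/mol barrier in free energy (low modes after Grimme, 1 M) above the separated molecules at ωB97M-V/def2-TZVP//B3LYP-D3(BJ)/def2-SVP in the gas phase.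

Now return to the bare electronic energy, hold the structures still, and change only the method. On the geometries optimised at B3LYP-D3(BJ)/def2-SVP, the saddle point's and those of the minima on both sides, the barrier in electronic energy above the separated molecules in the gas phase comes to 3.6 kcal/mol at B3LYP-D3(BJ)/def2-SVP, 3.8 kcal/mol at B3LYP-D3(BJ)/6-31G(d), 8.9 kcal/mol at M06-2X/6-311+G(d,p), 3.4 kcal/mol at PBE0-D3(BJ)/def2-SVP and 8.1 kcal/mol at ωB97M-V/def2-TZVP.

How does each one stand against the level that made the geometries? Take them in turn. Going from B3LYP-D3(BJ)/def2-SVP to B3LYP-D3(BJ)/6-31G(d)//B3LYP-D3(BJ)/def2-SVP, in electronic energy in the gas phase, moves the barrier, counted from the separated molecules, by 0.2 kcal/mol, which counts as about the same. Next, going from B3LYP-D3(BJ)/def2-SVP to PBE0-D3(BJ)/def2-SVP//B3LYP-D3(BJ)/def2-SVP, in electronic energy in the gas phase, moves the barrier, counted from the separated molecules, by 0.2 kcal/mol, which counts as about the same. And the last of them: going from B3LYP-D3(BJ)/def2-SVP to M06-2X/6-311+G(d,p)//B3LYP-D3(BJ)/def2-SVP, in electronic energy in the gas phase, raises the barrier, counted from the separated molecules, by 5.3 kcal/mol.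

Where does the step lead? The path ends with a -46.0 kcal/mol reaction energy in electronic energy between the minima at the two ends of the path at ωB97M-V/def2-TZVP//B3LYP-D3(BJ)/def2-SVP in the gas phase. The geometry's own method gives a -38.1 kcal/mol reaction energy in electronic energy between the minima at the two ends of the path at B3LYP-D3(BJ)/def2-SVP in the gas phase.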